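What is the barrier of the step `CC(=O)[N-:5]/[N+:7](C)=[N:6]/C.C1COC([C:2]#[CH:4])O1>>CC(=O)[N:5]1[N:7](C)[N:6](C)[C:2](C2OCCO2)=[CH:4]1`, and what do its transition state and its changing bonds look like?

The forecaster's first thought on seeing these structures was of a three-nitrogen dipole whose two ends N5 and N6 would add across the alkyne in one transition state. The step drawn here, read from left to right, is a 1,3-dipolar cycloaddition of an azimine to an alkyne. Partner A is `C/[N:6]=[N+:7](\C)[N-:5]C(C)=O`, which bears N5, N6 and N7, and partner B is `[CH:4]#[C:2]C1OCCO1`, which bears C2 and C4. In partner A, N5 carries the acetyl group and the formal negative charge, N7 in the middle carries a methyl group and the formal positive charge, and N6 at the other end carries a methyl group. In partner B, C2 carries the cyclic acetal group and C4 carries the hydrogen atom. Two bonds form, N6-C2 and N5-C4, and they close a ring that holds all three nitrogen atoms and both alkyne carbons. N6-N7 is drawn double on the left and single on the right, and C2-C4 is drawn triple on the left and double on the right.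

The forecaster reasoned that N5 would be the more nucleophilic end because of its formal negative charge and its open position. It reasoned that C4 would be the more open carbon and slightly the more electrophilic one, since the acetal oxygen atoms would pull density from the triple bond. The forecaster expected N5-C4 to be the shorter of the two new bonds at the transition state. It reasoned that the methyl group on N6 and the acetal ring on C2 would keep that other pair farther apart. On the barrier the forecaster reasoned, mistakenly, that the positive central nitrogen and the weak nitrogen-nitrogen bonds would raise the frontier orbitals of the dipole, when a positive nitrogen in fact tends to lower them. It expected the acyl group to temper this supposed rise in part and the unactivated alkyne to pull the other way. It guessed a figure for the barrier from that balance. The forecaster pictured partial bonds still distant from their final lengths and concluded that the transition state would be central.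

Now the calculation, starting with the frontier orbitals. Partner A comes with the HOMO of partner A at -6.4 eV at B3LYP-D3(BJ)/def2-SVP and the LUMO of partner A at -2.1 eV at B3LYP-D3(BJ)/def2-SVP. Partner B comes with the HOMO of partner B at -7.3 eV at B3LYP-D3(BJ)/def2-SVP and the LUMO of partner B at 0.6 eV at B3LYP-D3(BJ)/def2-SVP. The gap from the HOMO of partner A to the LUMO of partner B at B3LYP-D3(BJ)/def2-SVP, 7.0 eV, is larger than the gap from the HOMO of partner B to the LUMO of partner A at B3LYP-D3(BJ)/def2-SVP, 5.2 eV.

Energies come next. Unless something else is named, an energy here is a free energy (low modes after Grimme, 1 atm) at ωB97M-V/def2-TZVP on geometries from B3LYP-D3(BJ)/def2-SVP in the gas phase, and a barrier is counted from the complex of the two partners. Across the whole step the calculation gives a -45.2 kcal/mol reaction energy in free energy (low modes after Grimme, 1 atm) between the minima at the two ends of the path at ωB97M-V/def2-TZVP//B3LYP-D3(BJ)/def2-SVP in the gas phase. The climb to the saddle point is a barrier of 21.7 kcal/mol in free energy (low modes after Grimme, 1 atm) above the complex of the two partners at ωB97M-V/def2-TZVP//B3LYP-D3(BJ)/def2-SVP in the gas phase. The blind forecast of 22.0 kcal/mol for the barrier in free energy (low modes after Grimme, 1 atm) above the complex of the two partners at ωB97M-V/def2-TZVP//B3LYP-D3(BJ)/def2-SVP in the gas phase came out 0.3 kcal/mol too high, which counts as a hit.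

Next comes the geometry of the saddle point. The optimised structure has N6-C2 measuring 2.24 Å at the transition state. The forecast of 2.45 Å for N6-C2 came out 0.21 Å too long. Turning to the bond at the acylated nitrogen, the same structure has N5-C4 measuring 2.06 Å. The forecast of 2.15 Å for N5-C4 came out 0.09 Å too long, which counts as a hit. The path ends with N6-C2 measuring 1.40 Å at the product end of the path and N5-C4 measuring 1.42 Å.

How far have the bonds come at the saddle point? By bond order is meant the Wiberg bond order in the IAO basis, by charge the IAO charge, at B3LYP-D3(BJ)/def2-SVP. The new bonds are N6-C2 with a bond order of 0.30 at the transition state and N5-C4 with a bond order of 0.36. The bonds drawn as multiple in the partners are N6-N7 with a bond order of 1.40 and C2-C4 with a bond order of 2.46. Along the path the bonds change in one stage. N6-C2 has made 27% of its change in bond order at the transition state, and N5-C4 has made 34% of its change in bond order. The two forming bonds have made 30% of their change in bond order on average. The blind forecast that the transition state would be central does not hold: the saddle point is early.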